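Look first at what the forecaster had in front of it: the structures, the bonds that change, the level, the medium and the question asked, and not one number from the calculation. Here is the step, with labels on the reacting atoms: `O=[N+:3]([O-])[C:1](c1ccoc1)(c1ccoc1)[C:8](=[O:5])[O-:9]>>[O:5]=[C:8]=[O:9].[O-][N+:3]([O-])=[C:1](c1ccoc1)c1ccoc1`. The step drawn here, read from left to right, is a loss of carbon dioxide from a nitroacetate anion.

Take the left side first. C1 carries four groups: the nitro group through N3, the carboxylate carbon C8, and two five-membered rings, each holding one oxygen. C8 bears O5 and O9, and the carboxylate's negative charge is drawn on O9. What changes? One bond breaks, C8-C1. On the right you find carbon dioxide, with O5 and O9 both double-bonded to C8, and a second species in which C1-N3 rises to a double bond. C1 keeps both rings, and N3 now carries two negatively charged oxygens.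

What would you make of this with no computer at hand? The forecaster reasoned that the electron pair of the breaking bond would stay on C1. It reasoned that the nitro group should then spread the negative charge over its two oxygens. The forecaster mistakenly took the reactant to have two negatively charged ends, though only the carboxylate is anionic and the nitro group is neutral overall, and argued that repulsion between those ends should weaken C8-C1. Charge would still have to travel from a carboxylate oxygen to the nitro oxygens during the stretch, and that should keep the barrier from being negligible. The forecaster concluded that this balance should fix the height of the barrier. Where would the top of the climb sit? It pictured C1 as flattened in part at the transition state, with C8-C1 stretched. The forecaster judged that the transition state would be central in position.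

Now turn to the calculation. Is there an intermediate on the way? The path runs in one stage, and its saddle point has a single imaginary frequency of 333i cm-1. How far has the breaking bond stretched there? The optimised structures show a C8-C1 distance of 1.60 Å at the reactant end of the path and a C8-C1 distance of 2.15 Å at the transition state. The forecast of 2.15 Å for C8-C1 proved exactly right, which counts as a hit.

Next comes the energy. Here the level is ωB97M-V/def2-TZVP//B3LYP-D3(BJ)/ma-def2-SVP (with p functions on hydrogen) in a conductor-like polarizable continuum model of water, energies are told in electronic energy and a barrier is measured from the minimum at the reactant end of the path, save where something else is named; the geometries were optimised in that medium too. Between the two ends of the path you have a 1.6 kcal/mol reaction energy at ωB97M-V/def2-TZVP//B3LYP-D3(BJ)/ma-def2-SVP (with p functions on hydrogen) in a conductor-like polarizable continuum model of water, in electronic energy, between the minima at the two ends of the path. How high is the climb between them? The calculation gives a barrier of 13.3 kcal/mol at ωB97M-V/def2-TZVP//B3LYP-D3(BJ)/ma-def2-SVP (with p functions on hydrogen) in a conductor-like polarizable continuum model of water, in electronic energy, above the minimum at the reactant end of the path. The blind forecast of 21.0 kcal/mol for the barrier in electronic energy above the minimum at the reactant end of the path at ωB97M-V/def2-TZVP//B3LYP-D3(BJ)/ma-def2-SVP (with p functions on hydrogen) in a conductor-like polarizable continuum model of water proved 7.7 kcal/mol too high.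

Finally, what does the transition state look like? By bond order is meant the Wiberg bond order in the IAO basis, by charge the IAO charge, at B3LYP-D3(BJ)/ma-def2-SVP (with p functions on hydrogen). The breaking bond stands at a bond order of 0.31 for C8-C1 at the transition state, and C8-C1 stands at 62% of its change in bond order. Inside the departing carbon dioxide you see a bond order of 1.74 for O9-C8 and a bond order of 1.75 for O5-C8. Toward nitrogen, the computed structure shows a bond order of 1.11 for C1-N3. And the charges? Compare each atom at the two points of the path. C1 has a charge of 0.01 e on C1 at the reactant end of the path and a charge of -0.08 e on C1 at the transition state. C8 has a charge of 0.52 e on C8 at the reactant end of the path and a charge of 0.60 e on C8 at the transition state. The blind forecast that the transition state would be central does not hold: this is a late transition state.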